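In `CC[N-:3]/[N+:7](C)=[N:4]/C` three nitrogens form a chain. N3 carries an ethyl group and the formal negative charge, N7 in the middle carries a methyl group and the formal positive charge, and N4 carries a methyl group and is drawn with a double bond to N7. In `C[C:6]#[CH:5]` the triple bond joins C6, which carries a methyl group, to C5, which carries a single hydrogen. Drawn as one line, the step is `CC[N-:3]/[N+:7](C)=[N:4]/C.C[C:6]#[CH:5]>>CC[N:3]1[N:7](C)[N:4](C)[C:6](C)=[CH:5]1`. The step drawn here, read from left to right, is a 1,3-dipolar cycloaddition of an azimine to an alkyne.

Two bonds form, N4-C6 and N3-C5. The first of these joins two atoms that each carry a methyl group; the second joins the nitrogen with the ethyl group to the carbon with the hydrogen. Each end of the chain thus meets one end of the triple bond, and N7 takes part in neither new bond. N4-N7 drops to a single bond, and C6-C5 is drawn triple on the left and double on the right.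

The drawn result is `CC[N:3]1[CH:5]=[C:6](C)[N:4](C)[N:7]1C`, which holds a ring of five atoms. Its members run N3, N7, N4, C6, C5 and back to N3. Each carbon of the former alkyne now has one bond to a nitrogen. The drawing shows which atoms join, and it leaves the energy of the journey open.

For the numbers that come next, energies are given in electronic energy at B3LYP-D3(BJ)/def2-SVP in the gas phase, unless something else is named, and a barrier is counted from the complex of the two partners. For the bonds, bond orders are Wiberg bond orders in the IAO basis.

Along the path, the atoms to look at are the two pairs N4 with C6 and N3 with C5. 24% into the stretch of the path in which the bonds change, the electronic energy at B3LYP-D3(BJ)/def2-SVP in the gas phase stands at 14.4 kcal/mol above the complex of the two partners; N4-C6 is 2.46 Å long (bond order 0.13), N3-C5 is 2.29 Å long (0.17).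

Where does the transition state lie? The transition state comes at 42% of the stretch of the path in which the bonds change.

How high does that saddle point stand? The calculation finds a 17.0 kcal/mol barrier in electronic energy above the complex of the two partners at B3LYP-D3(BJ)/def2-SVP in the gas phase. Beside it stands a 20.0 kcal/mol barrier in electronic energy above the complex of the two partners at ωB97M-V/def2-TZVP//B3LYP-D3(BJ)/def2-SVP in the gas phase.

How much of their change in bond order have the two forming bonds made at that point? The two forming bonds have made 31% of their change in bond order at the transition state, on average: by that measure (under 40% early, over 60% late) it is early; where it lies on the way, in per cent of the stretch, is another measure.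

What shape does the energy profile take as a whole? The path has a single stage.

Now the same two pairs once more, N4 with C6 and N3 with C5, on the far side of the saddle point. 97% into the stretch of the path in which the bonds change, the electronic energy at B3LYP-D3(BJ)/def2-SVP in the gas phase stands at 31.7 kcal/mol below the complex of the two partners; N4-C6 is 1.60 Å long (bond order 0.94), N3-C5 is 1.49 Å long (1.02). At 97% of that stretch the path is not yet at its end: the energy there lies 14.2 kcal/mol above the minimum at the product end of the path. The step has a reaction energy in electronic energy between the minima at the two ends of the path at B3LYP-D3(BJ)/def2-SVP in the gas phase that comes to -45.9 kcal/mol.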